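`C/[CH:9]=[CH:7]/[CH:2]=[CH:3]/C#N.N#C[C:4]#[CH:5]>>C[C@@H:9]1[CH:7]=[CH:2][C@H:3](C#N)[C:4](C#N)=[CH:5]1`

`CO/[CH:3]=[CH:2]/[CH:7]=[CH:9]/C.N#C[C:4]#[CH:5]>>CO[C@@H:3]1[CH:2]=[CH:7][C@H:9](C)[CH:5]=[C:4]1C#N`

Read from left to right, both reactions drawn here are of one class: each is a Diels-Alder reaction with an alkyne as the dienophile.

Single change between the two drawings: the group on C3, a cyano group in the cyano member and a methoxy group in the methoxy member. Everything else is shared. Each diene is an open chain of four carbons, C9, C7, C2 and C3 in that sequence, with double bonds at C9-C7 and C2-C3 and a methyl group on C9. The varied group stands at the opposite end of that chain. The alkyne partner is the same molecule in both members: C5 is its terminal carbon and carries hydrogen, while C4 carries a cyano group of its own.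

Two bonds form, C9-C5 and C3-C4, and no bond breaks as drawn. C9-C7 drops to a single bond, and so does C2-C3. C7-C2 rises to a double bond. C5-C4, the triple bond of the alkyne, drops to a double bond. Note for later: the varied group sits directly on a reacting atom, C3, one end of the new bond C3-C4.

Both products are six-membered carbon rings, C9, C7, C2, C3, C4 and C5, with double bonds at C7-C2 and C5-C4. The cyano member's product has cyano groups on neighbouring C3 and C4; the methoxy member's has methoxy on C3 beside cyano on C4.

Both members' barriers are counted from the separated molecules; all barriers here come from one level, B3LYP-D3(BJ)/def2-SVP, in the gas phase; one set of geometries, from B3LYP-D3(BJ)/def2-SVP, serves both kinds of energy, and the harmonic frequencies come from there too; which barrier is the lower is said only for gaps over 1.0 kcal/mol; zero-point-corrected means that the zero-point energy of the harmonic vibrations is added to the electronic energy.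

The barriers in electronic energy are 16.3 kcal/mol for the cyano member and 9.3 kcal/mol for the methoxy member, a gap of 7.0 kcal/mol with the methoxy member as the lower.

In the zero-point-corrected energy the calculation gives 17.2 kcal/mol for the cyano member and 10.5 kcal/mol for the methoxy member; the gap is 6.7 kcal/mol, and the lower barrier is the methoxy member's.

Going from electronic energy to the zero-point-corrected energy, the barrier of the cyano member moves by +0.9 kcal/mol, that of the methoxy member by +1.2 kcal/mol; the gap, the methoxy member's barrier less the cyano member's, goes from -7.0 kcal/mol to -6.7 kcal/mol: a move of 0.3 kcal/mol.

For the 67 pairs counted in this class, which 89 reactions make up, the sizes of the moves have these medians: 1.1 kcal/mol for a barrier, 0.1 kcal/mol for a gap; for eight of ten gaps the move is 0.3 kcal/mol or less; among the 44 pairs with a called gap in electronic energy the order is the same in the zero-point-corrected energy for 44, the other way round for none and too close to call for none; the count holds this pair too.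

With a further pair of the class in view, the estimate of the gap in the zero-point-corrected energy is the gap in electronic energy, to within 0.3 kcal/mol in eight cases of ten; the barriers themselves move at least twice as far: 1.1 kcal/mol in the median against 0.1 kcal/mol; these numbers are on the change of the kind of energy alone, not on how true the harmonic treatment is.

With 0.3 kcal/mol, the move of this pair's gap lies within the 0.3 kcal/mol that eight of ten keep; and the order stands: the lower barrier is the methoxy member's in electronic energy and in the zero-point-corrected energy.

How often such an estimate holds was counted on some computed cases of the class; for further cases it may hold less often.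

Outside that comparison, on the same geometries, the more reliable ωB97M-V/def2-TZVP gives electronic barriers of 23.1 kcal/mol for the cyano member and 16.7 kcal/mol for the methoxy member.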